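The reacting atoms of `C[C:2]1=[CH:7][CH2:3][CH:9]=[C:6](c2ccco2)[CH2:1]1>>C[c:2]1[cH:7][cH:3][cH:9][c:6](-c2ccco2)[cH:1]1.[H][H]` are the two ring methylene carbons C1 and C3: C1 stands between C2, which carries a methyl group, and C6, which carries a furyl group, whereas C3 stands between C7 and C9, each of which carries one hydrogen and no other group. As drawn, from left to right, this step is a loss of dihydrogen from a cyclohexa-1,4-diene to an arene. The reactant is built on a six-membered carbon ring, and the furyl group is attached to that ring through the carbon next to its oxygen. C7-C2 and C6-C9 are the two double bonds as drawn, and they are separated on each side by a methylene carbon. One hydrogen of each methylene carbon takes part: H1 on C1 and H3 on C3. The bonds C1-H1 and H3-C3 break, and the new bond H3-H1 forms. C3-C7, C3-C9, C2-C1 and C1-C6 gain double-bond character. What is new in `C[c:2]1[cH:7][cH:3][cH:9][c:6](-c2ccco2)[cH:1]1` is the benzene ring, in which C1 and C3 each bear a single hydrogen; the other product is `[H][H]`. Gas phase, electronic energies, barriers from the reactant at its lowest located minimum; the geometries come from B3LYP-D3(BJ)/def2-SVP. From B3LYP-D3(BJ)/def2-SVP to B3LYP-D3(BJ)/def2-TZVP this step's barrier goes from 48.1 kcal/mol to 48.6 kcal/mol: by +0.5 kcal/mol. Its class, 100 steps computed alike, has a median of +0.4 kcal/mol for that change, with eight of ten from +0.2 kcal/mol to +0.6 kcal/mol: this step lies inside that span. What carries over to a next step computed alike is the barrier at B3LYP-D3(BJ)/def2-SVP plus the class's median, with an allowance of 0.2 kcal/mol, as an estimate of the barrier at B3LYP-D3(BJ)/def2-TZVP: of the steps counted, eight of ten or more bear that out. For this step the sum of 48.1 kcal/mol and the median is 48.5 kcal/mol; the barrier at B3LYP-D3(BJ)/def2-TZVP is 48.6 kcal/mol, 0.1 kcal/mol away, within the allowance; without the median the distance is 0.5 kcal/mol. This step belongs to the 100 steps counted.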